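In `FC(F)(F)[C:5](=[N+:9]=[N-:8])/[CH:7]=[N:1]/C1CCC1>>FC(F)(F)[c:5]1[n:9][n:8][n:1](C2CCC2)[cH:7]1` the trifluoromethyl group sits on C5, the diazo unit N9 and N8 hangs from that same carbon, and the cyclobutyl ring sits on the imine nitrogen N1. C7 carries one hydrogen and links C5 to N1. The step drawn here, read from left to right, is a ring closure of an alpha-diazoimine to a 1,2,3-triazole.

Reading the two sides, one new bond forms, N1-N8, between the outer end of the diazo unit and the imine nitrogen. N1-C7 and C5-N9 drop to single bonds and C7-C5 rises to a double bond. The product has a ring of five atoms, three of them nitrogen, with the trifluoromethyl group and the cyclobutyl ring both attached to it.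

When I read a barrier in a paper, I look for the level beside it first. So two questions come up for this closure. How high is the barrier to making N1-N8, and how much energy comes out? And how far do those numbers differ from one level to another?

The saddle point and the minima on both sides were optimised at B3LYP-D3(BJ)/def2-SVP, and every other level here is a single point on those geometries. Energies are given in electronic energy at B3LYP-D3(BJ)/def2-SVP in the gas phase and a barrier is counted from the reactant at its lowest located minimum, unless something else is named. The calculation finds a barrier that comes to 5.9 kcal/mol above the reactant at its lowest located minimum, in electronic energy at B3LYP-D3(BJ)/def2-SVP in the gas phase for closing the ring. From start to finish, the step has a reaction energy of -24.2 kcal/mol between the reactant and the product, each at its lowest located minimum, in electronic energy at B3LYP-D3(BJ)/def2-SVP in the gas phase.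

Now swap the basis set alone. The ring closure then has a barrier that comes to 5.8 kcal/mol above the reactant at its lowest located minimum, in electronic energy at B3LYP-D3(BJ)/6-31G(d)//B3LYP-D3(BJ)/def2-SVP in the gas phase. The whole step shows a reaction energy of -24.7 kcal/mol between the reactant and the product, each at its lowest located minimum, in electronic energy at B3LYP-D3(BJ)/6-31G(d)//B3LYP-D3(BJ)/def2-SVP in the gas phase. With B3LYP-D3(BJ)/def2-SVP as the reference, B3LYP-D3(BJ)/6-31G(d)//B3LYP-D3(BJ)/def2-SVP moves the barrier, counted from the reactant at its lowest located minimum, by no more than 0.1 kcal/mol, in electronic energy in the gas phase: the two values count as about the same.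

Next, change the functional and the basis set at once. Closing the ring now takes a barrier that comes to 7.3 kcal/mol above the reactant at its lowest located minimum, in electronic energy at PBE0-D3(BJ)/def2-TZVP//B3LYP-D3(BJ)/def2-SVP in the gas phase. For the whole step the calculation has a reaction energy of -28.6 kcal/mol between the reactant and the product, each at its lowest located minimum, in electronic energy at PBE0-D3(BJ)/def2-TZVP//B3LYP-D3(BJ)/def2-SVP in the gas phase. With B3LYP-D3(BJ)/def2-SVP as the reference, PBE0-D3(BJ)/def2-TZVP//B3LYP-D3(BJ)/def2-SVP gives a barrier, counted from the reactant at its lowest located minimum, that is 1.4 kcal/mol higher, in electronic energy in the gas phase.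

The last functional comes with three basis sets, taken one at a time. The first of the three is the basis set used for the geometries. With it the ring closure has a barrier that comes to 7.3 kcal/mol above the reactant at its lowest located minimum, in electronic energy at ωB97X-D/def2-SVP//B3LYP-D3(BJ)/def2-SVP in the gas phase. The whole step shows a reaction energy of -30.3 kcal/mol between the reactant and the product, each at its lowest located minimum, in electronic energy at ωB97X-D/def2-SVP//B3LYP-D3(BJ)/def2-SVP in the gas phase. With B3LYP-D3(BJ)/def2-SVP as the reference, ωB97X-D/def2-SVP//B3LYP-D3(BJ)/def2-SVP gives a barrier, counted from the reactant at its lowest located minimum, that is 1.4 kcal/mol higher, in electronic energy in the gas phase.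

The second basis set gives a barrier that comes to 8.1 kcal/mol above the reactant at its lowest located minimum, in electronic energy at ωB97X-D/6-311+G(d,p)//B3LYP-D3(BJ)/def2-SVP in the gas phase. Beside it stands a reaction energy of -28.0 kcal/mol between the reactant and the product, each at its lowest located minimum, in electronic energy at ωB97X-D/6-311+G(d,p)//B3LYP-D3(BJ)/def2-SVP in the gas phase. With B3LYP-D3(BJ)/def2-SVP as the reference, ωB97X-D/6-311+G(d,p)//B3LYP-D3(BJ)/def2-SVP gives a barrier, counted from the reactant at its lowest located minimum, that is 2.2 kcal/mol higher, in electronic energy in the gas phase.

The third basis set gives a barrier that comes to 8.7 kcal/mol above the reactant at its lowest located minimum, in electronic energy at ωB97X-D/def2-TZVP//B3LYP-D3(BJ)/def2-SVP in the gas phase. Beside it stands a reaction energy of -27.6 kcal/mol between the reactant and the product, each at its lowest located minimum, in electronic energy at ωB97X-D/def2-TZVP//B3LYP-D3(BJ)/def2-SVP in the gas phase. With B3LYP-D3(BJ)/def2-SVP as the reference, ωB97X-D/def2-TZVP//B3LYP-D3(BJ)/def2-SVP gives a barrier, counted from the reactant at its lowest located minimum, that is 2.8 kcal/mol higher, in electronic energy in the gas phase.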